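`Fc1cc(F)cc([C:4]2=[CH:6][C@@H:1]3O[C@H:5]2[CH:8]=[CH:9]3)c1>>Fc1cc(F)cc(-[c:4]2[cH:6][cH:1]o[cH:5]2)c1.[CH:9]#[CH:8]`

`CC(C)O[C:4]1=[CH:6][C@H:1]2O[C@@H:5]1[CH:8]=[CH:9]2>>CC(C)O[c:4]1[cH:6][cH:1]o[cH:5]1.[CH:9]#[CH:8]`

One class holds both reactions shown: taken from left to right as drawn, either one is a retro-Diels-Alder loss of an alkyne from a 7-oxanorbornadiene to a furan.

One group separates the two structures: C4 bears a 3,5-difluorophenyl group in the 3,5-difluorophenyl member and an isopropoxy group, attached through its oxygen, in the isopropoxy member. On the left-hand side of each reaction stands one bicyclic molecule. Its bridgehead carbons, C1 and C5, are linked by a bridging oxygen and by two carbon bridges: C6 and C4, joined by a double bond, and C8 and C9, also joined by a double bond. The right-hand side holds two molecules: a furan, whose five-membered ring consists of the oxygen, C1, C6, C4 and C5, and ethyne, made up of C8 and C9. In both members C1-C9 and C5-C8 break. C1-C6 and C4-C5 each rises to a double bond in the furan, C6-C4 drops to a single bond, and C8-C9 rises to a triple bond in ethyne. The changed group sits on C4 on both sides. On the left-hand side, C4 is an atom of C6-C4 and of C4-C5, and it is bonded to C5, an atom of the breaking bond C5-C8; C1, an atom of the breaking bond C1-C9, lies two bonds from C4 by way of C6. On the right-hand side, the group stands on C4 of the furan, between C5 and C6.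

A difference of 1.0 kcal/mol or less is too close to call; above that, the lower reaction energy is the more negative or less positive one; what is compared throughout is the electronic reaction energy in the gas phase; reactants and products keep the structures optimised at B3LYP-D3(BJ)/def2-SVP, at whichever level their energy is computed; a reaction energy is, for both members, the difference between the separate, relaxed molecules of the two sides, left-hand side subtracted from right-hand side.

Taken at B3LYP-D3(BJ)/def2-SVP, the reaction energy is 15.1 kcal/mol in the 3,5-difluorophenyl member's case and 18.6 kcal/mol in the isopropoxy member's; the two differ by 3.5 kcal/mol, with the 3,5-difluorophenyl member the lower.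

The 3,5-difluorophenyl member's reaction energy at B3LYP-D3(BJ)/def2-TZVP amounts to 10.8 kcal/mol, the isopropoxy member's to 14.2 kcal/mol; the difference comes to 3.4 kcal/mol, and the lower value belongs to the 3,5-difluorophenyl member.

The isopropoxy member's reaction energy less the 3,5-difluorophenyl member's equals the energy of an exchange on paper, in which the isopropoxy member's reaction runs forwards and the 3,5-difluorophenyl member's backwards.

Putting B3LYP-D3(BJ)/def2-TZVP in place of B3LYP-D3(BJ)/def2-SVP shifts the 3,5-difluorophenyl member's reaction energy by -4.3 kcal/mol and the isopropoxy member's by -4.4 kcal/mol; the difference was +3.5 kcal/mol and becomes +3.4 kcal/mol: a change of 0.1 kcal/mol.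

Within the class (202 counted pairs from 157 reactions), the median shift of a reaction energy is 4.6 kcal/mol in size, the median change of a difference 0.3 kcal/mol; eight in ten differences change by 0.9 kcal/mol or less; ranking is possible at B3LYP-D3(BJ)/def2-SVP for 108 pairs: at B3LYP-D3(BJ)/def2-TZVP the ranking comes out the same in 97, opposite in none, too close to call in 11; this pair is part of that count.

For one more pair from the class, the difference at B3LYP-D3(BJ)/def2-SVP is kept as the estimate at B3LYP-D3(BJ)/def2-TZVP, with 0.9 kcal/mol either way covering eight cases out of ten; in 97 of the 108 ranked pairs the lower member stays the same; single reaction energies are shifted at least twice as much, 4.6 kcal/mol against 0.3 kcal/mol in the median; whether either level is right in itself, these counts do not say.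

In this pair the difference changes by 0.1 kcal/mol, within the rule's 0.9 kcal/mol; the 3,5-difluorophenyl member stays the lower member, at B3LYP-D3(BJ)/def2-SVP and at B3LYP-D3(BJ)/def2-TZVP.

How often such an estimate holds was counted on some computed cases of the class; for further cases it may hold less often.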